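The groups at the reacting atoms can be read off the drawing of the reaction, `N#C[C:6]#[N+:9][N-:7]c1ccccc1.N#CC[N:4]=[CH2:1]>>N#CC[N:4]1[C:6](C#N)=[N:9][N:7](c2ccccc2)[CH2:1]1`. On the left stands `N#C[C:6]#[N+:9][N-:7]c1ccccc1`, a chain of three atoms, C6, N9 and N7, with a cyano group on the carbon end C6 and a phenyl group on the nitrogen end N7. The formal charges of this molecule are plus on the middle atom N9 and minus on N7. Its partner, `N#CC[N:4]=[CH2:1]`, holds a double bond between N4 and C1; N4 carries a cyanomethyl group, and C1 is a methylene end with two hydrogens and no other substituent. The step drawn here, read from left to right, is a 1,3-dipolar cycloaddition of a nitrile imine to an imine. On the right stands the single product, `N#CC[N:4]1[C:6](C#N)=[N:9][N:7](c2ccccc2)[CH2:1]1`. Two bonds are new there: C6-N4 joins the carbon end of the chain to the nitrogen of the partner, and N7-C1 joins the nitrogen end of the chain to the methylene carbon. Each new bond links a nitrogen to a carbon, and each of the two molecules supplies one atom to each new bond. Closing both makes a ring of five atoms, N4, C6, N9, N7 and C1, with three nitrogens and two carbons. No bond is gone outright; C6-N9, drawn triple on the left, drops to a double bond, and N4-C1 drops to a single bond. The formal charges of the left side have no counterpart in the product, which is drawn neutral at every atom. A reaction energy here is the product side's energy less the reactant side's, taken between the separate, relaxed molecules of the two sides; the level is B3LYP-D3(BJ)/def2-SVP in the gas phase, for geometries and harmonic frequencies too; the class is one in which two molecules become one. A correction of +4.6 kcal/mol leads from this step's reaction energy of -58.6 kcal/mol in electronic energy to -54.0 kcal/mol with zero-point energy. The correction is a change in zero-point energy, the energy that every vibration keeps even at absolute zero: where two molecules join, part of their translation and rotation turns into new vibrations, which add to the product side's zero-point energy. Over all 22,029 computed steps in which two molecules become one, whatever their class, none larger than 28 non-hydrogen atoms, the middle one of the corrections is +4.5 kcal/mol; four in five stay between +3.4 kcal/mol and +5.6 kcal/mol; where no class is known, add 4.5 kcal/mol to the electronic reaction energy and keep a margin of 1.1 kcal/mol. That count is mostly of cycloadditions, though, and a whole class of any kind can lie outside its margin. In this one class 49 steps are counted: median correction +5.3 kcal/mol, four fifths of them between +4.6 kcal/mol and +6.3 kcal/mol; this step's own correction lies at the lower end of that range. To estimate the reaction energy with zero-point energy of a further step of this class, add 5.3 kcal/mol to its electronic reaction energy and allow 1.0 kcal/mol, that range's farthest reach from its median; the two margins come from how far the corrections scatter; the error of the level itself is in neither. On this step, by the count of molecules alone, -58.6 kcal/mol plus 4.5 kcal/mol gives -54.1 kcal/mol, 0.1 kcal/mol from the computed -54.0 kcal/mol: inside the count's margin of 1.1 kcal/mol. With the class's median instead, -58.6 kcal/mol plus 5.3 kcal/mol makes -53.3 kcal/mol, 0.7 kcal/mol away from the computed -54.0 kcal/mol, inside the class's margin of 1.0 kcal/mol; the nearer estimate is the coarser one.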